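`C[C:7](/[CH:8]=[N:5]/Cc1ccccc1)=[N+:9]=[N-:4]`

A methyl group sits on C7, a single hydrogen on C8 and a benzyl group on N5 in the reaction `C[C:7](/[CH:8]=[N:5]/Cc1ccccc1)=[N+:9]=[N-:4]>>C[c:7]1[cH:8][n:5](Cc2ccccc2)[n:4][n:9]1`.

As drawn, from left to right, this step is a ring closure of an alpha-diazoimine to a 1,2,3-triazole.

What is the molecule on the left? It is an open chain. C7 carries the diazo group, with N9 bonded to C7 and N4 at the end of that group; N9 bears the formal positive charge and N4 the formal negative charge. C7 is also bonded to C8, and C8 is joined by a double bond to the imine nitrogen N5.

What is the molecule on the right? It is a five-membered ring that runs through C7, C8, N5, N4 and N9, with N9 bonded back to C7, and it bears no formal charges. The benzyl group stands on the ring atom N5, and N4 and N9 carry no substituent.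

Which bonds differ between the two sides? No bond between labelled atoms is gone. One bond is new: N5-N4 forms, joining the imine nitrogen to the end nitrogen of the diazo group. In a drawing of the ring with localised double bonds, N5-C8 and C7-N9 drop to single bonds and C8-C7 rises to a double bond.

The comparison is of electronic energies in the gas phase; both levels are run on one set of geometries, from B3LYP-D3(BJ)/def2-SVP; reaction energies are differences between the reactant and the product, each at its lowest located minimum. This step's reaction energy reads -26.1 kcal/mol at M06-2X/def2-TZVP and -29.0 kcal/mol at ωB97M-V/def2-TZVP, a shift of -2.9 kcal/mol. Among the 92 steps counted for this class, the shift has its median at -2.4 kcal/mol; -2.9 kcal/mol to -1.8 kcal/mol holds eight of ten; this step is among those counted and lies at the lower end of that span. As to a further step of the class, take 2.4 kcal/mol off the value at M06-2X/def2-TZVP, and the result estimates that step's reaction energy at ωB97M-V/def2-TZVP, with a margin of 0.6 kcal/mol (how far that span reaches from its median); the margin is on the shift between the two levels alone, not on how accurate either level is. On this step: -26.1 kcal/mol less 2.4 kcal/mol gives -28.5 kcal/mol, where ωB97M-V/def2-TZVP gives -29.0 kcal/mol, 0.5 kcal/mol away, inside the margin.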